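`F[C:8]1=[C:7](c2ccccc2)[O:6][C:5](=[O:3])[C:9]1=[O:1]>>[O+:3]#[C-:5].F[C:8]([C:7](c1ccccc1)=[O:6])=[C:9]=[O:1]`

`c1ccc([C:7]2=[C:8](C3CCC3)[C:9](=[O:1])[C:5](=[O:3])[O:6]2)cc1>>[O+:3]#[C-:5].c1ccc([C:7](=[O:6])[C:8](C2CCC2)=[C:9]=[O:1])cc1`

Read from left to right, both reactions drawn here are of one class: each is a loss of carbon monoxide from a furan-2,3-dione to an alpha-oxoketene.

Same in both: the reactant is a five-membered ring of one oxygen and four carbons, with a phenyl group on it. Going round the ring, O6 is bonded to C5, C5 to C9, C9 to C8, C8 to C7, and C7 back to O6. C5 carries O3 as a carbonyl and C9 carries O1 as a carbonyl, so the two carbonyl carbons are neighbours. C7 holds the phenyl group and is double-bonded to C8.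

Two bonds break in each reaction, O6-C5 and C5-C9, and these are the two ring bonds of C5. No bond forms between atoms that were apart in the reactant. As drawn, O6-C7 rises to a double bond, C9-C8 rises to a double bond, C5-O3 rises to a triple bond, and C8-C7 drops to a single bond.

The one group that differs sits on C8: the fluoro member has a fluorine atom there, the cyclobutyl member a cyclobutyl group. C8 belongs to neither broken bond. It is directly bonded to C9, which loses its bond to C5, and the group stays on C8 throughout.

C5 keeps O3 and ends up as carbon monoxide. The other product in each member is an open-chain alpha-oxoketene: C8 carries the group, a benzoyl unit built from C7, O6 and the phenyl ring, and the ketene unit in which C9 stands between C8 and O1.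

Either member's barrier starts from the reactant at its lowest located minimum; the geometries come from B3LYP-D3(BJ)/def2-SVP for both levels; every barrier below is an electronic energy in the gas phase; two barriers that lie 1.0 kcal/mol or less apart count as too close to call.

The fluoro member comes to a barrier of 36.3 kcal/mol at B3LYP-D3(BJ)/def2-SVP, the cyclobutyl member to one of 34.2 kcal/mol; the gap is 2.1 kcal/mol, and the lower barrier is the cyclobutyl member's.

The barriers at ωB97M-V/def2-TZVP are 33.7 kcal/mol for the fluoro member and 32.2 kcal/mol for the cyclobutyl member; the gap is 1.5 kcal/mol, and the lower barrier is the cyclobutyl member's.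

The barriers move by -2.6 kcal/mol for the fluoro member and by -2.0 kcal/mol for the cyclobutyl member between B3LYP-D3(BJ)/def2-SVP and ωB97M-V/def2-TZVP: the gap (the cyclobutyl member's barrier less the fluoro member's) goes from -2.1 kcal/mol to -1.5 kcal/mol and so moves by 0.6 kcal/mol.

Across 345 counted pairs of 238 reactions in this class, the sizes of the moves have these medians: 0.7 kcal/mol for a barrier, 0.5 kcal/mol for a gap; for eight of ten gaps the move is 1.9 kcal/mol or less; of the 196 pairs whose gap is called at B3LYP-D3(BJ)/def2-SVP, the order at ωB97M-V/def2-TZVP is the same in 171, the reverse in 2 and too close to call in 23; this pair is among those counted.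

Where a further pair of the class comes in, the gap at ωB97M-V/def2-TZVP is estimated as the gap at B3LYP-D3(BJ)/def2-SVP, plus or minus 1.9 kcal/mol in eight cases of ten; a barrier by itself moves by 0.7 kcal/mol in the median, more than a gap (0.5 kcal/mol) but less than twice as far; the 1.9 kcal/mol comes from the spread of the gaps' moves and says nothing of the error of either level.

With 0.6 kcal/mol, the move of this pair's gap lies within the allowance of 1.9 kcal/mol; the pair's order holds: the cyclobutyl member has the lower barrier at B3LYP-D3(BJ)/def2-SVP and at ωB97M-V/def2-TZVP.

How often such an estimate holds was counted on some computed cases of the class; for further cases it may hold less often.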